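In `C/[N:3]=[CH:1]/[CH:2]=[CH:6]\[O:9][C:8](=O)c1cccnc1>>C[N:3](/[CH:1]=[CH:2]\[CH:6]=[O:9])[C:8](=O)c1cccnc1`, N3-C8 forms. O9-C8 breaks in the same step. As drawn, from left to right, this step is a 1,5-shift of an acyl group from oxygen to nitrogen. The reactant `C/[N:3]=[CH:1]/[CH:2]=[CH:6]\[O:9][C:8](=O)c1cccnc1` holds an imine and an enol ester in one molecule, joined in the chain N3, C1, C2, C6, O9. N3 carries a methyl group, and O9 is the ester oxygen bound to the carbonyl carbon C8. On the C2-C6 double bond, C1 and O9 stand cis. C8 bears a pyridine ring, attached at a ring carbon separated from the ring nitrogen by one further carbon. In the product `C[N:3](/[CH:1]=[CH:2]\[CH:6]=[O:9])[C:8](=O)c1cccnc1`, N3 is an amide nitrogen with three carbon neighbours: the methyl carbon, C1 and C8. N3-C1 drops to a single bond, and C1-C2 rises to a double bond, on which N3 and C6 stand cis. C2-C6 drops to a single bond, and C6-O9 rises to a double bond. C6 is an aldehyde carbon in the product. Each barrier stands above the reactant at its lowest located minimum; barriers are told in electronic energy, at B3LYP-D3(BJ)/def2-SVP; a solvent model enters by single points alone, on the geometries optimised in the gas phase. The barrier of this step is 12.5 kcal/mol in the gas phase, 11.0 kcal/mol in a conductor-like polarizable continuum model of toluene: a change of -1.5 kcal/mol. Among the steps counted for the class, 155 in all, a median shift of -0.9 kcal/mol is found, and a span of -1.5 kcal/mol to -0.2 kcal/mol for eight of ten; this step is one of the counted; it lies at the lower edge of that span. If a further step of this class is in question, take 0.9 kcal/mol off its barrier in the gas phase to estimate the one in the conductor-like model of toluene; the margin that goes with the estimate is 0.7 kcal/mol (so far does the span reach from its median); the margin tells how well the one medium's barrier can stand in for the other's, nothing on the continuum model's accuracy; the margin of this class is larger than half of its median shift (0.7 kcal/mol against 0.9 kcal/mol): in eight of ten counted steps the barrier shifts the same way, by -1.5 kcal/mol at one end and -0.2 kcal/mol at the other. With this step's own numbers the rule reads 12.5 kcal/mol less 0.9 kcal/mol, or 11.6 kcal/mol, while the conductor-like model of toluene gives 11.0 kcal/mol, and that leaves 0.6 kcal/mol, inside the margin; without the 0.9 kcal/mol of the rule the gap is 1.5 kcal/mol.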